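Three bonds have to be made and two broken in `O=C1C=CC(=O)[CH:2]=[C:1]1Cl.FC(F)(F)[C:4](=[O:7])[O:10][OH:9]>>O=C1C=CC(=O)[C@H:2]2[C@:1]1(Cl)[O:9]2.FC(F)(F)[C:4]([OH:7])=[O:10]`: C1-O9, C2-O9 and H9-O7 form, while O9-H9 and O9-O10 break. The step drawn here, read from left to right, is an epoxidation of an alkene by a peracid (the Prilezhaev reaction). The alkene partner, `O=C1C=CC(=O)[CH:2]=[C:1]1Cl`, is a chlorinated para-benzoquinone. Its six-membered ring holds two carbonyl groups, with two ring carbons between them on either side, and each of these pairs is joined by a double bond. The pair that reacts is C1 and C2: C1 carries the chlorine atom and is bonded to one carbonyl carbon, while C2 carries a hydrogen atom and is bonded to the other carbonyl carbon. The second ring double bond, between two unlabelled carbons, is drawn unchanged on both sides of the arrow. The peracid `FC(F)(F)[C:4](=[O:7])[O:10][OH:9]` has a trifluoromethyl group on C4. C4 is double-bonded to O7 and single-bonded to O10, and the peroxide chain runs on from O10 to O9, which carries H9. Both new bonds to carbon go to O9, the oxygen atom that passes over to the alkene partner, and H9 passes to O7. C1-C2 drops to a single bond. O10-C4 rises to a double bond, and C4-O7 drops to a single bond. New in `O=C1C=CC(=O)[C@H:2]2[C@:1]1(Cl)[O:9]2` is a three-membered ring of C1, C2 and O9, fused to the six-membered ring; C1 now bears chlorine and O9, and C2 bears hydrogen and O9. The rest of the peracid emerges as the carboxylic acid `FC(F)(F)[C:4]([OH:7])=[O:10]`, with the former H9 on O7 and with O10 as its carbonyl oxygen. Gas phase, electronic energies, barriers from the separated molecules; the geometries come from B3LYP-D3(BJ)/def2-SVP. Between B3LYP-D3(BJ)/def2-SVP and B3LYP-D3(BJ)/def2-TZVP this step's barrier moves by +2.7 kcal/mol: from 13.3 kcal/mol to 16.0 kcal/mol. The 149 steps of its class computed alike show +1.9 kcal/mol in the median for that change, eight of ten between +0.8 kcal/mol and +3.1 kcal/mol: this step lies inside that span. A next step of this class computed alike: its barrier at B3LYP-D3(BJ)/def2-SVP plus the class's median, give or take 1.2 kcal/mol, is what to expect at B3LYP-D3(BJ)/def2-TZVP: it held in eight of ten or more of these steps. Tried on this step: 15.2 kcal/mol expected, 16.0 kcal/mol found at B3LYP-D3(BJ)/def2-TZVP: off by 0.8 kcal/mol, inside the allowance.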